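The ethoxy member is drawn as `[CH3:3][OH:4].CCOC[CH:7]=[O:5]>>[CH2:3]=[O:4].CCOC[CH2:7][OH:5]`. Methanol, `[CH3:3][OH:4]`, meets the aldehyde `CCOC[CH:7]=[O:5]`. H3 goes from C3 to the carbonyl carbon C7, and H4 goes from O4 to the carbonyl oxygen O5. The fluoro member has the same methanol and the aldehyde `[O:5]=[CH:7]CF`. In both aldehydes a methylene carbon stands next to C7, and the varied group sits on that carbon. The ethoxy or fluoro group is thus one carbon away from C7, on no atom that gains or loses a bond. Two bonds form, H3-C7 and H4-O5, and two break, H3-C3 and O4-H4. Meanwhile C3-O4 rises to a double bond and C7-O5 drops to a single bond.

What should this distant change do? The forecaster reasoned that the arrival of the hydride at C7 would be the rate-limiting motion. It reasoned that the barrier would depend on how electron-poor C7 would be. Fluorine should pull electron density from C7 through the methylene more strongly than the ethoxy oxygen. The forecaster expected the fluoro member to have the lower barrier. The forecaster expected the intervening carbon to weaken this pull, and it guessed a definite size for the gap between the two barriers.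

What follows is electronic energy at ωB97M-V/def2-TZVP on geometries from B3LYP-D3(BJ)/def2-SVP in the gas phase wherever nothing else is named, with each barrier counted from the separated molecules. On the direction of the effect, the blind forecast that the fluoro member would have the lower barrier holds: the barrier in electronic energy above the separated molecules at ωB97M-V/def2-TZVP//B3LYP-D3(BJ)/def2-SVP in the gas phase for the ethoxy member, 30.1 kcal/mol, is higher than that for the fluoro member, 29.0 kcal/mol. The blind forecast of 2.5 kcal/mol for the gap by which the fluoro member would lie below the other, both barriers taken in electronic energy above the separated molecules at ωB97M-V/def2-TZVP//B3LYP-D3(BJ)/def2-SVP in the gas phase, came out 1.4 kcal/mol too large, which counts as a hit.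

How far apart do the two barriers stand? The barrier in electronic energy above the separated molecules at ωB97M-V/def2-TZVP//B3LYP-D3(BJ)/def2-SVP in the gas phase of the ethoxy member lies 1.1 kcal/mol above that of the fluoro member.

What do the two transition states look like? For this comparison, the bond orders are of Wiberg's kind, in the IAO basis and the charges are IAO charges, at B3LYP-D3(BJ)/def2-SVP. The varied group stands on the carbon next to C7. The bond to ask about is H3-C7, then H4-O5, then the two breaking bonds H3-C3 and O4-H4. Side by side, the two members are about the same in the H3-C7 distance, the H4-O5 distance, the H3-C3 distance, the O4-H4 distance, the charge on H3, the charge on C3, the charge on O4, the charge on H4, the charge on C7 and the charge on O5, all at the transition state.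

How evenly do the four bonds change within each member? At the transition state of the ethoxy member, H3-C7, H4-O5, H3-C3 and O4-H4 are about equally far along. Likewise, H3-C7, H4-O5, H3-C3 and O4-H4 are about equally far along at the transition state of the fluoro member. As for the place on the path, the transition state is central in both members.

Where does the step end? The reaction energy in electronic energy between the separate, relaxed molecules of the two sides at ωB97M-V/def2-TZVP//B3LYP-D3(BJ)/def2-SVP in the gas phase for the fluoro member, 0.6 kcal/mol, and that for the ethoxy member, 1.3 kcal/mol, are about the same.

One further pair of barriers remains. The barrier in electronic energy above the separated molecules at B3LYP-D3(BJ)/def2-SVP in the gas phase for the fluoro member, 19.6 kcal/mol, and that for the ethoxy member, 20.5 kcal/mol, are about the same.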